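`O=[C:8]1[CH:5]=[CH:3][C@@:7]1(F)c1ccoc1`

A fluorine atom and a furan ring both sit on C7. The neighbours of C7 are C8, the carbonyl carbon with its oxygen, and C3, an alkene carbon double-bonded to C5. The drawn ring has four members, and C5 is joined to C8 to close it. The step as drawn is `O=[C:8]1[CH:5]=[CH:3][C@@:7]1(F)c1ccoc1>>O=[C:8]=[CH:5]/[CH:3]=[C:7](/F)c1ccoc1`. Reading the two sides against each other, C8-C7 breaks, C8-C5 rises to a double bond, C3-C7 rises to a double bond, and C5-C3 drops to a single bond. The step drawn here, read from left to right, is an electrocyclic ring opening of a cyclobutenone to a vinylketene.

How high is the climb to the saddle point of this step? Does that figure stay put when the kind of energy changes, when the level changes, and when the medium changes?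

Unless something else is named, an energy here is an electronic energy at ωB97M-V/def2-TZVP on geometries from B3LYP-D3(BJ)/def2-SVP in the gas phase, and a barrier is counted from the minimum at the reactant end of the path. The calculation places the step at a barrier in electronic energy above the minimum at the reactant end of the path at ωB97M-V/def2-TZVP//B3LYP-D3(BJ)/def2-SVP in the gas phase that comes to 26.7 kcal/mol.

Every kind of energy below belongs to the same saddle point and the same pair of minima. The first correction brings a barrier in electronic energy with zero-point energy above the minimum at the reactant end of the path at ωB97M-V/def2-TZVP//B3LYP-D3(BJ)/def2-SVP in the gas phase that comes to 25.1 kcal/mol. Thermal terms then bring a barrier in enthalpy above the minimum at the reactant end of the path at ωB97M-V/def2-TZVP//B3LYP-D3(BJ)/def2-SVP in the gas phase that comes to 25.1 kcal/mol. The next entry is a barrier in free energy (harmonic, 1 atm) above the minimum at the reactant end of the path at ωB97M-V/def2-TZVP//B3LYP-D3(BJ)/def2-SVP in the gas phase that comes to 25.2 kcal/mol. A separate treatment of the soft vibrations brings a barrier in free energy (low modes after Grimme, 1 atm) above the minimum at the reactant end of the path at ωB97M-V/def2-TZVP//B3LYP-D3(BJ)/def2-SVP in the gas phase that comes to 25.2 kcal/mol.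

The standard state of a free energy for dissolved species is the reference concentration to which every species is referred, in place of a reference gas pressure. On that footing the step has a barrier in free energy (harmonic, 1 M) above the minimum at the reactant end of the path at ωB97M-V/def2-TZVP//B3LYP-D3(BJ)/def2-SVP in the gas phase that comes to 25.2 kcal/mol. With both choices applied, the step has a barrier in free energy (low modes after Grimme, 1 M) above the minimum at the reactant end of the path at ωB97M-V/def2-TZVP//B3LYP-D3(BJ)/def2-SVP in the gas phase that comes to 25.2 kcal/mol. For the geometry's own level, going from electronic energy to free energy (low modes after Grimme, 1 M) at B3LYP-D3(BJ)/def2-SVP in the gas phase lowers the barrier, counted from the minimum at the reactant end of the path, by 1.6 kcal/mol.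

The same geometries also serve for other levels. Side by side, the barrier in electronic energy above the minimum at the reactant end of the path in the gas phase, always with the saddle point and the minima on both sides as optimised at B3LYP-D3(BJ)/def2-SVP, comes to 22.0 kcal/mol at B3LYP-D3(BJ)/def2-SVP, 23.8 kcal/mol at PBE0-D3(BJ)/def2-TZVP, 27.6 kcal/mol at ωB97X-D/def2-SVP, 26.6 kcal/mol at ωB97X-D/def2-TZVP and 26.7 kcal/mol at ωB97M-V/def2-TZVP. Three comparisons start from the level of the geometries. In the opening comparison, set against B3LYP-D3(BJ)/def2-SVP, PBE0-D3(BJ)/def2-TZVP//B3LYP-D3(BJ)/def2-SVP raises the barrier, counted from the minimum at the reactant end of the path, by 1.8 kcal/mol, both in electronic energy in the gas phase. In the second, set against B3LYP-D3(BJ)/def2-SVP, ωB97X-D/def2-SVP//B3LYP-D3(BJ)/def2-SVP raises the barrier, counted from the minimum at the reactant end of the path, by 5.6 kcal/mol, both in electronic energy in the gas phase. In the third, set against B3LYP-D3(BJ)/def2-SVP, ωB97X-D/def2-TZVP//B3LYP-D3(BJ)/def2-SVP raises the barrier, counted from the minimum at the reactant end of the path, by 4.5 kcal/mol, both in electronic energy in the gas phase.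

Continuum media come last, two models for each of two solvents. Going from the gas phase to a conductor-like polarizable continuum model of acetonitrile at B3LYP-D3(BJ)/def2-SVP, in electronic energy, raises the barrier, counted from the minimum at the reactant end of the path, by 1.3 kcal/mol. With the second model of that solvent, going from the gas phase to the SMD (solvation model based on density) continuum model of acetonitrile at B3LYP-D3(BJ)/def2-SVP, in electronic energy, raises the barrier, counted from the minimum at the reactant end of the path, by 1.7 kcal/mol. The other solvent has its own pair of entries. Going from the gas phase to a conductor-like polarizable continuum model of toluene at B3LYP-D3(BJ)/def2-SVP, in electronic energy, moves the barrier, counted from the minimum at the reactant end of the path, by 0.7 kcal/mol, which counts as about the same. In its second model, going from the gas phase to the SMD (solvation model based on density) continuum model of toluene at B3LYP-D3(BJ)/def2-SVP, in electronic energy, raises the barrier, counted from the minimum at the reactant end of the path, by 1.2 kcal/mol.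

Where does the step lead? The step shows a -9.1 kcal/mol reaction energy in electronic energy between the minima at the two ends of the path at B3LYP-D3(BJ)/def2-SVP in the gas phase. The step ends with a -4.0 kcal/mol reaction energy in electronic energy between the minima at the two ends of the path at ωB97M-V/def2-TZVP//B3LYP-D3(BJ)/def2-SVP in the gas phase.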